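What can be read from the drawing alone? The step as drawn runs `FC(F)(F)[C:7](=[N+:6]=[N-:8])/[CH:2]=[N:5]/C1OCCO1>>FC(F)(F)[c:7]1[n:6][n:8][n:5](C2OCCO2)[cH:2]1`. C7 carries the trifluoromethyl group and is double-bonded to N6, which is double-bonded to the terminal N8. The other neighbour of C7 is C2, which bears one hydrogen and a double bond to N5. N5 carries the dioxolane ring, attached through the ring carbon that lies between the two oxygens.

As drawn, from left to right, this step is a ring closure of an alpha-diazoimine to a 1,2,3-triazole.

Which bonds must change? The new bond is N5-N8. Read with fixed double bonds, N5-C2 and C7-N6 drop to single bonds and C2-C7 rises to a double bond. The triazole of the product is a five-membered ring.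

What could be said of the energy before any calculation? The forecaster reasoned that the lone pair of N5 lay on the same side as the diazo group. It expected few changes of shape before the two ends met. The forecaster judged that the trifluoromethyl group on C7 would alter the barrier only slightly. The forecaster concluded that the ring should close readily. The forecaster argued that the diazo group was high in energy and that the aromatic ring of the product would add to the gain.

How high is the barrier? Any answer first needs a convention. Here the level is ωB97M-V/def2-TZVP//B3LYP-D3(BJ)/def2-SVP in the gas phase, energies are told in electronic energy and a barrier is measured from the minimum at the reactant end of the path, save where something else is named. The closure has to pass a barrier that comes to 8.6 kcal/mol above the minimum at the reactant end of the path, in electronic energy at ωB97M-V/def2-TZVP//B3LYP-D3(BJ)/def2-SVP in the gas phase. The blind forecast of 12.0 kcal/mol for the barrier in electronic energy above the minimum at the reactant end of the path at ωB97M-V/def2-TZVP//B3LYP-D3(BJ)/def2-SVP in the gas phase was 3.4 kcal/mol too high.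

A sceptic asks next what happens when the kind of energy changes. With zero-point energy included, the closure faces a barrier that comes to 8.4 kcal/mol above the minimum at the reactant end of the path, in electronic energy with zero-point energy at ωB97M-V/def2-TZVP//B3LYP-D3(BJ)/def2-SVP in the gas phase. For enthalpy the calculation has a barrier that comes to 7.9 kcal/mol above the minimum at the reactant end of the path, in enthalpy at ωB97M-V/def2-TZVP//B3LYP-D3(BJ)/def2-SVP in the gas phase. The harmonic treatment of free energy yields a barrier that comes to 8.6 kcal/mol above the minimum at the reactant end of the path, in free energy (harmonic, 1 atm) at ωB97M-V/def2-TZVP//B3LYP-D3(BJ)/def2-SVP in the gas phase.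

The harmonic picture can be replaced for the soft vibrations. The treatment of low modes after Grimme gives each vibration an entropy between that of a harmonic oscillator and that of a free rotor, closer to the rotor the softer the vibration, while zero-point energy and enthalpy stay harmonic. That treatment yields a barrier that comes to 8.7 kcal/mol above the minimum at the reactant end of the path, in free energy (low modes after Grimme, 1 atm) at ωB97M-V/def2-TZVP//B3LYP-D3(BJ)/def2-SVP in the gas phase.

The standard state remains to be asked about. The harmonic treatment then has a barrier that comes to 8.6 kcal/mol above the minimum at the reactant end of the path, in free energy (harmonic, 1 M) at ωB97M-V/def2-TZVP//B3LYP-D3(BJ)/def2-SVP in the gas phase. The treatment of low modes has a barrier that comes to 8.7 kcal/mol above the minimum at the reactant end of the path, in free energy (low modes after Grimme, 1 M) at ωB97M-V/def2-TZVP//B3LYP-D3(BJ)/def2-SVP in the gas phase.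

What of the level of theory? Level after level on the same structures (the saddle point and the minima on both sides, from B3LYP-D3(BJ)/def2-SVP), the barrier in electronic energy above the minimum at the reactant end of the path in the gas phase reads 6.4 kcal/mol at B3LYP-D3(BJ)/def2-SVP, 10.0 kcal/mol at M06-2X/6-311+G(d,p), 7.7 kcal/mol at PBE0-D3(BJ)/def2-TZVP, 9.0 kcal/mol at ωB97X-D/def2-TZVP and 8.6 kcal/mol at ωB97M-V/def2-TZVP. Each of these can be held against the level of the geometries. With B3LYP-D3(BJ)/def2-SVP as the reference, M06-2X/6-311+G(d,p)//B3LYP-D3(BJ)/def2-SVP gives a barrier, counted from the minimum at the reactant end of the path, that is 3.6 kcal/mol higher, in electronic energy in the gas phase. In the same way, with B3LYP-D3(BJ)/def2-SVP as the reference, PBE0-D3(BJ)/def2-TZVP//B3LYP-D3(BJ)/def2-SVP gives a barrier, counted from the minimum at the reactant end of the path, that is 1.3 kcal/mol higher, in electronic energy in the gas phase. Likewise, with B3LYP-D3(BJ)/def2-SVP as the reference, ωB97X-D/def2-TZVP//B3LYP-D3(BJ)/def2-SVP gives a barrier, counted from the minimum at the reactant end of the path, that is 2.6 kcal/mol higher, in electronic energy in the gas phase.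

Where does the step lead? The closure shows a reaction energy of -21.1 kcal/mol between the minima at the two ends of the path, in electronic energy at B3LYP-D3(BJ)/def2-SVP in the gas phase. The same step has a reaction energy of -24.6 kcal/mol between the minima at the two ends of the path, in electronic energy at ωB97M-V/def2-TZVP//B3LYP-D3(BJ)/def2-SVP in the gas phase. The blind forecast of -25.0 kcal/mol for the reaction energy in electronic energy between the minima at the two ends of the path at ωB97M-V/def2-TZVP//B3LYP-D3(BJ)/def2-SVP in the gas phase was 0.4 kcal/mol too low, which counts as a hit.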